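`C[BH-:3](C)[N+:7](c1ccc(Br)cc1)=[CH2:4]`

Two methyl groups and the hydrogen H3 sit on boron B3 in the reactant, and B3 is bonded to nitrogen N7, which carries a para-bromophenyl ring and a double bond to the methylene carbon C4: `C[BH-:3](C)[N+:7](c1ccc(Br)cc1)=[CH2:4]>>C[B:3](C)[N:7](c1ccc(Br)cc1)[CH3:4]`. As drawn, from left to right, this step is a hydride shift from boron to carbon in the Lewis adduct of a borane and an imine. The step starts from the Lewis adduct of the borane and the imine, and the B-N bond stays; the saddle point and the path are computed here for that adduct alone, in the gas phase.

As drawn, B3 bears a formal negative charge and N7 a formal positive charge, and the bromine stands on the ring carbon para to the one bonded to N7. B3 and C4 are both bonded to N7, so H3 passes between two neighbours of one nitrogen. The B3-H3 bond breaks, and H3-C4 forms as a new bond. C4-N7 drops to a single bond. What is new in the product is a methyl group on N7, made from C4 and H3, and a boron B3 with three bonds and no hydrogen. B3 and N7 carry no formal charge in it.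

Barriers from the reactant at its lowest located minimum, in electronic energy, in the gas phase, on geometries optimised at B3LYP-D3(BJ)/def2-SVP. The barrier of this step: 24.9 kcal/mol at B3LYP-D3(BJ)/def2-SVP; 25.2 kcal/mol at B3LYP-D3(BJ)/def2-TZVP; the move, +0.3 kcal/mol. Computed alike, 108 steps of its class show a median move of +0.3 kcal/mol; between -0.4 kcal/mol and +0.7 kcal/mol fall eight of ten moves: this step lies inside that span. At +0.3 kcal/mol the class's median move adds little, so the allowance matters most; the B3LYP-D3(BJ)/def2-TZVP barrier of a next step computed alike is estimated from its B3LYP-D3(BJ)/def2-SVP barrier by adding the class's median, and 0.7 kcal/mol is the allowance: eight of ten or more of the counted steps lay inside. Two distances for this step: 0.3 kcal/mol between its barriers at B3LYP-D3(BJ)/def2-SVP and at B3LYP-D3(BJ)/def2-TZVP as they stand, 0.0 kcal/mol once the median is added (25.2 kcal/mol): the latter is within the allowance. This step is one of the 108 steps counted.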